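Start with what sits on the reacting atoms. In the ketene `COC[C:6](COC)=[C:2]=O`, C6 carries two methoxymethyl groups and is double-bonded to C2, and C2 carries nothing but its oxygen. The partner is propyne, `C[C:9]#[CH:1]`: C9 carries the methyl group, C1 carries a single hydrogen, and the triple bond runs between them. The two ends of the alkyne differ and the two ends of the ketene double bond differ, so there are two ways of joining the molecules. Each way closes a four-membered ring, and in each two new carbon-carbon bonds form.

The unsubstituted carbon to carbonyl carbon path is drawn as `COC[C:6](COC)=[C:2]=O.C[C:9]#[CH:1]>>COC[C:6]1(COC)[C:2](=O)[CH:1]=[C:9]1C`. Here C2-C1 and C6-C9 form, C6-C2 drops to a single bond, and C1-C9 drops to a double bond. Its product, `COC[C:6]1(COC)[C:2](=O)[CH:1]=[C:9]1C`, has the methyl-bearing carbon C9 bonded to C6, the carbon with the two methoxymethyl groups. The substituted carbon to carbonyl carbon path is drawn as `COC[C:6](COC)=[C:2]=O.C[C:9]#[CH:1]>>COC[C:6]1(COC)[C:2](=O)[C:9](C)=[CH:1]1`. There C2-C9 and C6-C1 form, C6-C2 drops to a single bond, and C9-C1 drops to a double bond. Its product, `COC[C:6]1(COC)[CH:1]=[C:9](C)[C:2]1=O`, has the methyl-bearing carbon C9 beside the carbonyl carbon C2, and the ring hydrogen on C1 next to C6.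

From the structures the forecaster reasoned that the alkyne would attack the carbonyl carbon C2 first. It reasoned that positive charge would then build on whichever alkyne carbon had no bond to C2 yet. With C1 on C2, that charge would sit on C9 beside the methyl group, and the forecaster thought that the methyl would stabilise it. With C9 on C2, the charge would have to sit on the bare carbon C1 and would find poor support there. On the first path the methyl group would have to approach C6 and its two methoxymethyl groups, and the forecaster expected that cost to trim the electronic advantage. The forecaster reasoned that the bond to C6 would form late, so that this cost would be only partly felt. The forecaster expected that the path joining C1 to C2 would have the lower barrier, and it guessed a figure for the gap between the two.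

The level is ωB97M-V/def2-TZVP//B3LYP-D3(BJ)/def2-SVP in the gas phase and the energies are given in electronic energy, unless something else is named; a barrier is counted from the separated molecules. The blind forecast that the unsubstituted carbon to carbonyl carbon path would have the lower barrier holds: the barrier in electronic energy above the separated molecules at ωB97M-V/def2-TZVP//B3LYP-D3(BJ)/def2-SVP in the gas phase on the unsubstituted carbon to carbonyl carbon path, 28.5 kcal/mol, is lower than that on the substituted carbon to carbonyl carbon path, 32.3 kcal/mol. For the size of the gap, the blind forecast of 3.0 kcal/mol for the gap by which the unsubstituted carbon to carbonyl carbon path would lie below the other, both barriers taken in electronic energy above the separated molecules at ωB97M-V/def2-TZVP//B3LYP-D3(BJ)/def2-SVP in the gas phase, came out 0.8 kcal/mol too small, which counts as a hit.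

Next come the two transition states themselves. Bond orders are Wiberg bond orders in the IAO basis and charges are IAO charges, at B3LYP-D3(BJ)/def2-SVP. On the path joining C2 to C1, C2-C1 has made 71% of its change in bond order at the transition state of the unsubstituted carbon to carbonyl carbon path, and C6-C9 has made 27% of its change in bond order. C2-C1 is further along than C6-C9 at the transition state of the unsubstituted carbon to carbonyl carbon path. On the path joining C2 to C9, C2-C9 has made 65% of its change in bond order at the transition state of the substituted carbon to carbonyl carbon path, and C6-C1 has made 28% of its change in bond order. C2-C9 is further along than C6-C1 at the transition state of the substituted carbon to carbonyl carbon path. The transition state is central in both paths.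

Side by side, the barrier in electronic energy above the separated molecules at ωB97M-V/def2-TZVP//B3LYP-D3(BJ)/def2-SVP in the gas phase of the substituted carbon to carbonyl carbon path lies 3.8 kcal/mol above that of the unsubstituted carbon to carbonyl carbon path. The unsubstituted carbon to carbonyl carbon path is favoured over the substituted carbon to carbonyl carbon path, of the paths computed.

Now the charges at the two saddle points. At the carbonyl carbon, the charge on C2 at the transition state of the unsubstituted carbon to carbonyl carbon path, 0.32 e, and that at the transition state of the substituted carbon to carbonyl carbon path, 0.33 e, are about the same. On the alkyne carbons, the path joining C2 to C1 shows C1 with a charge of -0.19 e at the transition state of the unsubstituted carbon to carbonyl carbon path and C9 with a charge of 0.15 e. The path joining C2 to C9 shows C1 with a charge of -0.11 e at the transition state of the substituted carbon to carbonyl carbon path and C9 with a charge of 0.04 e. The ketene carbon bearing the two methoxymethyl groups appears as C6 with a charge of -0.15 e at the transition state of the unsubstituted carbon to carbonyl carbon path and as C6 with a charge of -0.13 e at the transition state of the substituted carbon to carbonyl carbon path.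

Turning to the two products, the reaction energy in electronic energy between the separate, relaxed molecules of the two sides at ωB97M-V/def2-TZVP//B3LYP-D3(BJ)/def2-SVP in the gas phase on the unsubstituted carbon to carbonyl carbon path, -42.8 kcal/mol, is lower than that on the substituted carbon to carbonyl carbon path, -40.6 kcal/mol. Finally, the barrier in electronic energy above the separated molecules at B3LYP-D3(BJ)/def2-SVP in the gas phase on the substituted carbon to carbonyl carbon path, 25.9 kcal/mol, is higher than that on the unsubstituted carbon to carbonyl carbon path, 20.4 kcal/mol.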